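`c1c(c([c:6]c([N+](=O)[O-])c1)OC[CH:7]=[CH2:9])CNc1cccc(C#C)c1`

A: How much does it cost to join C6 to C9 in `c1c(c([c:6]c([N+](=O)[O-])c1)OC[CH:7]=[CH2:9])CNc1cccc(C#C)c1>>C1Oc2[c:6]([CH2:9][CH:7]1)c([N+](=O)[O-])ccc2CNc1cccc(c1)C#C`?

B: Read me the drawing. What kind of step is this?

A: This is a six-membered ring closure by an aryl radical on an allyl group.

B: Which bonds change?

A: C6-C9 forms, and C7-C9 becomes single. No bond breaks as drawn. The new ring runs through C6, the carbon bearing the ether oxygen, that oxygen, the methylene carbon, C7 and C9. In the product, C7 is the radical carbon.

B: What stands next to the reacting atoms?

A: C6 has two ring neighbours: one carries the nitro group, the other the ether oxygen. C7 is bonded to the methylene carbon, and C9 is a terminal methylene in the reactant. The amine nitrogen and the alkyne are attached to neither neighbour of C6.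

B: Two questions, then. How far apart are C6 and C9 in the transition state? And how long is C7-C9 there?

A: The optimised saddle structure has C6-C9 at 2.36 Å in the transition structure and a C7-C9 distance of 1.34 Å at the saddle.

B: And on either side of it?

A: The open allyl group has C7-C9 of length 1.32 Å at the reactant end. The closed ring has a C6-C9 distance of 1.51 Å at the product end and a C7-C9 distance of 1.48 Å at the path's product end.

B: Now the energies. How high is the climb?

A: The neural network potential OrbMol v2 provided both energies and geometries. For the energies, gas-phase electronic energy is meant, counted from the reactant-side minimum. The closure has a 4.8 kcal/mol barrier. The path began from a single initial conformer.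

B: And the balance of the step?

A: The calculation puts it at a reaction energy of -38.7 kcal/mol from the first minimum to the last. The potential was fitted to ωB97M-V in def2-TZVPD.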